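A: Start with what is drawn. The reactant is `C[C@@H:2](O)[C@H:5](O)[C@@H:7](C)[O:1]O`. C7 carries a methyl group and the hydroperoxy group through O1. Its neighbour C5 carries a hydroxyl group and is bonded on the other side to C2, a carbon with its own hydroxyl and methyl groups.

B: And the product, `C[C@@H:2](O)[C@@H:7](C)[C@H:5](O)[O:1]O`?

A: The two substituents have swapped places. C7-O1 breaks and C5-O1 forms. C5-C2 breaks and C7-C2 forms. The bond between C5 and C7 stays as drawn, and the hydroxyl and hydroperoxy groups end up on one carbon, C5.

B: So the reacting atoms are O1, C7, C5 and C2, a ring of four atoms at the transition state. What would one say from the structures alone?

A: A forecaster who saw no number pictured both migrating groups bridging the central bond at once. It reasoned that such an exchange is geometrically demanding, and that the climb should exceed that of ordinary pericyclic steps. The forecaster thought that the methyl group on C7 and the hydroxyl group on C5 would support partial positive character on these carbons, and that this should keep the climb from going higher still.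

B: And the sequence?

A: The forecaster argued that the lone pairs of the oxygen could engage C5 while its old bond is only partly stretched. It expected the new bond from O1 to C5 to develop before the bond from C5 to C2 gives way. The forecaster judged the step to be roughly thermoneutral and the exchange symmetric in look, so the saddle point should sit midway. It expected a single passage over one saddle.

B: Then the conventions, before any number.

A: Throughout, energies are given in electronic energy at B3LYP-D3(BJ)/def2-SVP in the gas phase, unless something else is named, and a barrier is counted from the minimum at the reactant end of the path. Also, by bond order is meant the Wiberg bond order in the IAO basis, by charge the IAO charge.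

B: Where does the top of the path lie, and how do the four bonds stand there?

A: The thing to look at is the two old bonds against the two new ones: at 42% of the stretch of the path in which the bonds change the electronic energy at B3LYP-D3(BJ)/def2-SVP in the gas phase is 80.1 kcal/mol above the minimum at the reactant end of the path, with C7-C2 at 2.24 Å (bond order 0.30), C5-O1 at 2.46 Å (0.07), C5-C2 at 2.13 Å (0.33), C7-O1 at 2.38 Å (0.14).

B: That is the saddle point itself?

A: Yes; the transition state comes at 42% of the stretch of the path in which the bonds change. The climb comes out as an 80.1 kcal/mol barrier in electronic energy above the minimum at the reactant end of the path at B3LYP-D3(BJ)/def2-SVP in the gas phase. The single point on the same geometry gives an 84.7 kcal/mol barrier in electronic energy above the minimum at the reactant end of the path at ωB97M-V/def2-TZVP//B3LYP-D3(BJ)/def2-SVP in the gas phase.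

B: Against the estimate made from the structures?

A: On the height, the blind forecast of 48.0 kcal/mol for the barrier in electronic energy above the minimum at the reactant end of the path at B3LYP-D3(BJ)/def2-SVP in the gas phase lies 32.1 kcal/mol under the calculated value.

B: How do the two bonds of the oxygen compare at the top?

A: In the computed structure, at the transition state, C7-O1 is further along than C5-O1. For the carbon that migrates, at the transition state, C7-C2 is less advanced than C5-C2.

B: And the question that was actually put, O1 arriving at C5 against C2 leaving C5?

A: The blind forecast that C5-O1 would change before C5-C2 along the path does not hold: along the path C5-C2 changes before C5-O1. The midpoints of these two bonds say where: C5-C2 is half changed at 35% of the stretch of the path in which the bonds change, and C5-O1 is half changed at 75% of that stretch.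

B: Does the location of the saddle point count as midway?

A: Regarding position, the blind forecast that the transition state would be central holds: judged by how far the bond changes have come, the transition state is central.

B: Is there any second stage on the way to the product?

A: The forecast that the path would run in one stage holds: the path has a single stage.

B: Then show me the product end. Which bond is left to close there?

A: Look at O1 and C5 beside the finished carbon shift: at 97% of the stretch of the path in which the bonds change the electronic energy at B3LYP-D3(BJ)/def2-SVP in the gas phase is 17.6 kcal/mol above the minimum at the reactant end of the path, with C7-C2 at 1.60 Å (bond order 0.94), C5-O1 at 1.76 Å (0.74), C5-C2 at 2.53 Å (0.01), C7-O1 at 2.66 Å (0.01).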